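`COC(=O)C[N:4]=[N+:1]=[N-:9].CO[C:3](C)=[CH2:8]`

Five atoms make up the ring in which the bonds change: N4, N1 and N9 of the azide chain and C3 and C8 of the alkene, drawn for the methoxy member in `COC(=O)C[N:4]=[N+:1]=[N-:9].CO[C:3](C)=[CH2:8]>>COC(=O)C[N:4]1[N:1]=[N:9][CH2:8][C@@:3]1(C)OC`. N4 is the nitrogen that carries the methylene of the ester side, N9 is the terminal nitrogen, and N1 stands between them and takes on no new bond. Two bonds form, N4-C3 and N9-C8, closing the ring, and C3-C8 drops to a single bond, as does N4-N1. C3 ends up bearing N4, C8, the methyl group and the varied group.

The hydroxymethyl member keeps the same azide and takes `[CH2:8]=[C:3](C)CO` as its alkene, with a hydroxymethyl group on C3 in place of the methoxy group; its product is `COC(=O)C[N:4]1[N:1]=[N:9][CH2:8][C@:3]1(C)CO`. Nothing else differs. The varied group sits directly on an atom that receives a new bond, and C8, the methylene end, is the neighbour of that atom.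

Three questions are open. What does the exchange do to the barrier? How do the two forming bonds stand at each transition state? Where does each step end?

Unless something else is named, an energy here is an electronic energy at ωB97M-V/def2-TZVP on geometries from B3LYP-D3(BJ)/def2-SVP in the gas phase and a barrier is counted from the separated molecules. In the calculation, going from the methoxy member to the hydroxymethyl member lowers the barrier in electronic energy above the separated molecules at ωB97M-V/def2-TZVP//B3LYP-D3(BJ)/def2-SVP in the gas phase by 4.4 kcal/mol, from 19.4 kcal/mol to 15.0 kcal/mol.

Now the transition states, one bond at a time. The group stands on C3. The bond to ask about is therefore N4-C3. At that carbon, N4-C3 at the transition state of the hydroxymethyl member, 2.26 Å, is shorter than that bond at the transition state of the methoxy member, 2.30 Å. The methylene end comes next, with its new bond to the terminal nitrogen: N9-C8 at the transition state of the methoxy member, 2.05 Å, is shorter than that bond at the transition state of the hydroxymethyl member, 2.10 Å. Read within each structure, N9-C8 at the transition state of the methoxy member, 2.05 Å, is shorter than N4-C3, 2.30 Å, and N4-C3 at the transition state of the hydroxymethyl member, 2.26 Å, is longer than N9-C8, 2.10 Å.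

Lengths are one measure; how far have the bonds come in bond order? The bond orders are of Wiberg's kind, in the IAO basis, at B3LYP-D3(BJ)/def2-SVP. At the transition state of the methoxy member, N9-C8 is further along than N4-C3. Set side by side, the mean share of their change in bond order that the two forming bonds have made at the transition state of the methoxy member, 33%, and that at the transition state of the hydroxymethyl member, 32%, are about the same. As for the place of the saddle point on the path, the transition state is early in both members.

How evenly do the two bonds develop in each member? Here the synchronicity at the transition state of the methoxy member, 0.71, is smaller than that at the transition state of the hydroxymethyl member, 0.82.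

The remaining question concerns the end of the step, where the ring stands closed. On that side, the reaction energy in electronic energy between the separate, relaxed molecules of the two sides at ωB97M-V/def2-TZVP//B3LYP-D3(BJ)/def2-SVP in the gas phase for the methoxy member, -32.2 kcal/mol, is higher than that for the hydroxymethyl member, -37.2 kcal/mol.

One look remains, at the level of the geometries: the barrier in electronic energy above the separated molecules at B3LYP-D3(BJ)/def2-SVP in the gas phase for the methoxy member, 11.9 kcal/mol, is higher than that for the hydroxymethyl member, 6.5 kcal/mol.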